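Start with what the drawing of `C[C:1]1=[C:8](O)O[CH2:5][C:6]1=[O:3]` shows. It is a five-membered ring holding one oxygen. C1 carries a methyl group and is double-bonded to C8. C8 bears a hydroxyl group and is also joined to the ring oxygen. That oxygen is bonded to the methylene carbon C5, and C5 is bonded to the ketone carbon C6, whose oxygen is O3. C6 is joined to C1, which completes the ring.

In the product `C[C:1](=[C:6]=[O:3])[C@@:8]1(O)O[CH2:5]1` the methylene carbon has changed partners. C5-C6 breaks and C5-C8 forms. C5, C8 and the ring oxygen now make up a three-membered ring, with the hydroxyl group still on C8. C6 has left the ring and sits between C1 and O3 as the middle carbon of a ketene. The reacting atoms C1, C6, C5 and C8 form a ring of four atoms at the transition state.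

What would one expect from the structures alone? The forecaster reasoned that the starting ring is a comfortable arrangement, while it thought the product, with its small ring and its ketene, should lie high in energy. It reasoned that the transition state would therefore come late. The forecaster argued that the migrating carbon is a plain saturated methylene and that the bond to be cut is a strong one, so it expected a costly step. It pictured the ring opening and the ketene developing before the methylene swings over to C8. The forecaster expected C5-C6 to change before C5-C8, and it counted such a path as running in two stages.

Now to the computed path, followed from the reactant end. Two conventions are needed: the level is B3LYP-D3(BJ)/def2-SVP in the gas phase and the energies are given in electronic energy, unless something else is named; a barrier is counted from the minimum at the reactant end of the path. Further, the bond orders are of Wiberg's kind, in the IAO basis.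

The place to look in the middle of the path is the methylene carbon, caught between its old partner C6 and its new partner C8: at 49% of the stretch of the path in which the bonds change the electronic energy at B3LYP-D3(BJ)/def2-SVP in the gas phase is 75.1 kcal/mol above the minimum at the reactant end of the path, with C5-C8 at 1.90 Å (bond order 0.28), C5-C6 at 2.11 Å (0.45). Where along this stretch is the top? In the calculation, the transition state comes at 60% of the stretch of the path in which the bonds change. On its position: the blind forecast that the transition state would be late does not hold: judged by how far the bond changes have come, the transition state is central.

How high is that top? The path itself shows a barrier in electronic energy above the minimum at the reactant end of the path at B3LYP-D3(BJ)/def2-SVP in the gas phase that comes to 77.9 kcal/mol. A single-point check on the same geometries gives a barrier in electronic energy above the minimum at the reactant end of the path at ωB97M-V/def2-TZVP//B3LYP-D3(BJ)/def2-SVP in the gas phase that comes to 77.3 kcal/mol. As for the height, the blind forecast of 55.0 kcal/mol for the barrier in electronic energy above the minimum at the reactant end of the path at B3LYP-D3(BJ)/def2-SVP in the gas phase lies 22.9 kcal/mol under the calculated value.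

Next comes the question of how the two bonds at C5 share the path. For the bond to C6, C5-C6 reaches half of its change at 47% of the stretch of the path in which the bonds change. For the bond to C8, C5-C8 reaches half of its change at 62% of that stretch. Regarding the sequence, the blind forecast that C5-C6 would change before C5-C8 along the path has the numbers leaning in its favour: they put C5-C6 ahead, though not by enough on every measure for a firm call. The forecast that the path would run in two stages does not hold: along the path the bonds change in one stage.

What remains is the product end, where the thing to inspect is the new small ring and the distance from C5 to the ketene carbon: at 98% of the stretch of the path in which the bonds change the electronic energy at B3LYP-D3(BJ)/def2-SVP in the gas phase is 59.3 kcal/mol above the minimum at the reactant end of the path, with C5-C8 at 1.55 Å (bond order 0.89), C5-C6 at 2.46 Å (0.03).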